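A forecaster approaching this case had the structures, the bonds that change, the level and the medium before it, and none of the numbers of the calculation. The step is drawn as `O=C(c1ccc[c:6]([N+:8]#[C-:3])c1)C(F)(F)F>>O=C(c1ccc[c:6]([C:3]#[N:8])c1)C(F)(F)F`. The step drawn here, read from left to right, is a rearrangement of an isocyanide to a nitrile. On the left, the ring carbon C6 carries N8, and N8 is triple-bonded to the terminal carbon C3, with a formal positive charge on N8 and a formal negative charge on C3. On the right, C6 carries C3, N8 is the terminal atom, and neither atom bears a formal charge. C6-C3 forms and C6-N8 breaks. The ring also bears a trifluoroacetyl group meta to C6, and that group appears unchanged on both sides. The drawing gives the two ends of the step; the height of the barrier and the geometry of the saddle point stand nowhere in it.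

The forecaster pictured C6 bridging C3 and N8 at once as it slides across the carbon-nitrogen unit. It reasoned that the migrating carbon would take its bonding pair along. It argued that an aryl group should migrate more readily than an alkyl group because its pi system should help the bridged arrangement. The forecaster thought that the trifluoroacetyl group would be unable to conjugate directly with C6 from the meta position. It expected inductive withdrawal by that group to raise the barrier marginally and to leave its character unchanged. At the saddle point, both partial bonds to C6 were expected to be long and of similar length, with C6 roughly symmetric over the midpoint of the carbon-nitrogen bond. It expected C6-C3 to be somewhat longer than C6-N8 on account of the larger carbon atom. The forecaster concluded that this nearly symmetric arrangement would make the transition state central.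

For the energies that follow, barriers are counted from the reactant at its lowest located minimum; unless something else is named they are given in electronic energy, in the gas phase, at ωB97M-V/def2-TZVP//B3LYP-D3(BJ)/def2-SVP. In the calculation, the path runs in one stage. Along this path the calculation gives a barrier in electronic energy above the reactant at its lowest located minimum at ωB97M-V/def2-TZVP//B3LYP-D3(BJ)/def2-SVP in the gas phase that comes to 37.2 kcal/mol. The blind forecast of 34.0 kcal/mol for the barrier in electronic energy above the reactant at its lowest located minimum at ωB97M-V/def2-TZVP//B3LYP-D3(BJ)/def2-SVP in the gas phase was 3.2 kcal/mol too low. The step as a whole has a reaction energy of -19.4 kcal/mol in electronic energy between the separate, relaxed molecules of the two sides at ωB97M-V/def2-TZVP//B3LYP-D3(BJ)/def2-SVP in the gas phase.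

Geometry is the next question. On the nitrogen side, the optimised structures have C6-N8 at 1.38 Å at the reactant end of the path and C6-N8 at 1.77 Å at the transition state. The forecast of 1.80 Å for C6-N8 was 0.03 Å too long, which counts as a hit. On the carbon side, the computed geometries give C6-C3 at 1.44 Å at the product end of the path and C6-C3 at 1.64 Å at the transition state. The forecast of 1.85 Å for C6-C3 was 0.21 Å too long.

For the electronic description, bond orders are Wiberg bond orders in the IAO basis and charges are IAO charges, at B3LYP-D3(BJ)/def2-SVP. Among the three reacting atoms, the calculation has C6 with a charge of 0.09 e at the reactant end of the path and C6 with a charge of 0.10 e at the transition state. Next comes N8 with a charge of -0.11 e at the reactant end of the path, beside N8 with a charge of -0.17 e at the transition state. Then comes C3 with a charge of -0.06 e at the reactant end of the path, beside C3 with a charge of -0.05 e at the transition state.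

The bonding at the saddle point remains to be described. The computed structure has C6-C3 with a bond order of 0.67 and C6-N8 with a bond order of 0.46. C6-C3 has made 61% of its change in bond order, and C6-N8 has made 58% of its change in bond order. On average the two forming and breaking bonds stand at 60% of their change in bond order, and the calculation gives a synchronicity of 0.97 at the transition state. The blind forecast that the transition state would be central holds: the saddle point is central.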